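What the forecaster could see was the drawn step: `C/[C:7](=[N:5]\c1ccc(Cl)cc1)[O:3][c:2]1ccccc1>>C[C:7]([N:5](c1ccc(Cl)cc1)[c:2]1ccccc1)=[O:3]`. It also knew the bonds that change, the level and the medium. Energies, lengths and bond orders from the calculation stayed hidden from it.

The drawing alone says a good deal. In the reactant, C7 carries a methyl group, a double bond to N5 and a single bond to O3. O3 holds the phenyl ring through C2, and N5 holds the para-chlorophenyl ring. In the product, the phenyl ring sits on N5 through C2, so that nitrogen bears two aryl rings and C7 has become a carbonyl carbon. C2-N5 forms and C2-O3 breaks, while O3-C7 rises to a double bond and C7-N5 drops to a single bond. The step drawn here, read from left to right, is a Chapman rearrangement.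

What must the crossing point look like? The forecaster reasoned that C2 must be bonded to both O3 and N5 there. The forecaster pictured a cyclic transition state made of C7, O3, C2 and N5. The forecaster reasoned that the nitrogen lone pair would attack C2 and that O3 would leave.

How costly should that be? The forecaster judged such a substitution on an unactivated phenyl ring to be costly. It argued that unfavorable angles at C7 would add to the cost. It thought that the chlorine on the nitrogen ring would nudge the barrier up.

And where should the crossing point lie along the path? The forecaster reasoned that the amide should be much more stable than the imidate. It expected this to push the transition state toward the reactant side. It argued that the cyclic constraint would keep the two partial bonds to C2 of similar length. The forecaster concluded that the crossing point would be central, with the forming C2-N5 bond a little longer than the breaking C2-O3 bond.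

Now the calculation, one question at a time. Is there a saddle point that carries this migration? The calculation locates one with a single imaginary frequency of 607i cm-1. Of the stretching of the two forming and breaking bonds in the imaginary mode, C2-O3 makes up 63%.

How long are the two partial bonds to C2? For the breaking bond the optimised structure has C2-O3 measuring 1.39 Å at the reactant end of the path. Then comes C2-O3 measuring 1.76 Å at the transition state. The forecast of 1.92 Å for C2-O3 is 0.16 Å longer than the calculated value. For the forming bond the calculation has C2-N5 measuring 1.43 Å at the product end of the path. Next stands C2-N5 measuring 1.86 Å at the transition state. The forecast of 2.05 Å for C2-N5 is 0.19 Å longer than the calculated value.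

What does it cost to climb to this structure? Barriers are counted from the minimum at the reactant end of the path; unless something else is named they are given in electronic energy, in the gas phase, at B3LYP-D3(BJ)/def2-SVP. The overall balance of the step comes to a -15.5 kcal/mol reaction energy in electronic energy between the minima at the two ends of the path at B3LYP-D3(BJ)/def2-SVP in the gas phase. Does the height hang on the choice of method? One single-point answer is a barrier in electronic energy above the minimum at the reactant end of the path at B3LYP/6-31G(d)//B3LYP-D3(BJ)/def2-SVP in the gas phase that comes to 42.8 kcal/mol. A second is a barrier in electronic energy above the minimum at the reactant end of the path at PBE0-D3(BJ)/def2-TZVP//B3LYP-D3(BJ)/def2-SVP in the gas phase that comes to 41.0 kcal/mol. A third is a barrier in electronic energy above the minimum at the reactant end of the path at ωB97M-V/def2-TZVP//B3LYP-D3(BJ)/def2-SVP in the gas phase that comes to 43.4 kcal/mol. The reference value is a barrier in electronic energy above the minimum at the reactant end of the path at B3LYP-D3(BJ)/def2-SVP in the gas phase that comes to 42.0 kcal/mol. The blind forecast of 38.0 kcal/mol for the barrier in electronic energy above the minimum at the reactant end of the path at B3LYP-D3(BJ)/def2-SVP in the gas phase lies 4.0 kcal/mol under the calculated value.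

That leaves the character of the saddle point. By bond order is meant the Wiberg bond order in the IAO basis, by charge the IAO charge. Around C2 the structure shows a bond order of 0.49 for C2-N5 at the transition state and a bond order of 0.53 for C2-O3. On C7 it has a bond order of 1.32 for O3-C7 and a bond order of 1.48 for C7-N5. What do the heteroatoms carry? For the oxygen the calculation has O3 with a charge of -0.31 e at the reactant end of the path and O3 with a charge of -0.39 e at the transition state. For the nitrogen it has N5 with a charge of -0.32 e at the reactant end of the path and N5 with a charge of -0.23 e at the transition state.

How far have the two bonds to C2 come? C2-N5 has made 47% of its change in bond order, and C2-O3 has made 46% of its change in bond order. The structure carries a synchronicity of 0.98 at the transition state. Along the path the bonds change in one stage. The blind forecast that the transition state would be central holds: the saddle point is central.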